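`C[CH:3]=[N+:5]=[N-:7].C[C:9]#[C:1]CO`

Five atoms make up the ring in which the bonds change at the transition state: C3, N5 and N7 of `C[CH:3]=[N+:5]=[N-:7]`, and C9 and C1 of `C[C:9]#[C:1]CO`. Diazoethane carries a methyl group and a hydrogen on C3; N5 is the central nitrogen, with the positive formal charge, and N7 is the terminal nitrogen, with the negative one. The alkyne has two different ends: C9 bears a methyl group and C1 a hydroxymethyl group. C3 and N7 are the two ends of the three-atom chain, and C9 and C1 are the two ends of the triple bond. Each end of the chain needs one alkyne carbon, and that gives two pairings.

Path 1 is drawn as `C[CH:3]=[N+:5]=[N-:7].C[C:9]#[C:1]CO>>C[C@@H:3]1[N:5]=[N:7][C:1](CO)=[C:9]1C`: C3-C9 forms and N7-C1 forms, in the same step. Its product, `C[C:9]1=[C:1](CO)[N:7]=[N:5][C@H:3]1C`, has the hydroxymethyl group on C1, bonded to N7, and the methyl group on C9, bonded to C3. Path 2 is drawn as `C[CH:3]=[N+:5]=[N-:7].C[C:9]#[C:1]CO>>C[C@@H:3]1[N:5]=[N:7][C:9](C)=[C:1]1CO`: C3-C1 forms and N7-C9 forms, again in the same step. Its product, `C[C:9]1=[C:1](CO)[C@H:3](C)[N:5]=[N:7]1`, has the two groups exchanged: the hydroxymethyl group stands on C1, now bonded to C3, and the methyl group on C9, now bonded to N7. Both products hold a five-membered ring. In both, C3-N5 drops to a single bond, and the triple bond between C9 and C1 is drawn as a double bond.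

What is open can be put as questions. How far has each new bond come at the transition state of each path? How high is each barrier? Does either pairing stand apart from the other in barrier or in reaction energy?

Bond orders are Wiberg bond orders in the IAO basis, at B3LYP-D3(BJ)/def2-SVP. Take path 1, with its pairing of C3 to C9 and N7 to C1. C3-C9 stands at 30% of its change in bond order at the transition state of path 1, and N7-C1 stands at 22% of its change in bond order. Path 2 pairs C3 with C1 and N7 with C9. There, C3-C1 stands at 28% of its change in bond order at the transition state of path 2, and N7-C9 stands at 23% of its change in bond order.

Next comes the energy of the two saddle points. Here the level is ωB97M-V/def2-TZVP//B3LYP-D3(BJ)/def2-SVP in the gas phase, energies are told in electronic energy and a barrier is measured from the separated molecules, save where something else is named. For the climb from the starting molecules, the barrier in electronic energy above the separated molecules at ωB97M-V/def2-TZVP//B3LYP-D3(BJ)/def2-SVP in the gas phase on path 2, 15.4 kcal/mol, and that on path 1, 15.2 kcal/mol, are about the same. Put as a single gap, the barrier in electronic energy above the separated molecules at ωB97M-V/def2-TZVP//B3LYP-D3(BJ)/def2-SVP in the gas phase of path 1 and that of path 2 lie 0.2 kcal/mol apart, which counts as about the same. On the fork itself, path 1 and path 2 lie too close to name a winner.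

Where on the way from the reactants to the products does each saddle point stand? The transition state is early in both paths. And how do the two forming bonds of one path compare with those of the other? The two paths are about the same in the mean share of their change in bond order that the two forming bonds have made and the synchronicity, all at the transition state. What differs between the paths is the pairing itself: C3-C9 and N7-C1 on one side, C3-C1 and N7-C9 on the other. The products differ accordingly in which ring carbon carries the hydroxymethyl group. For these two ring products, the reaction energy in electronic energy between the separate, relaxed molecules of the two sides at ωB97M-V/def2-TZVP//B3LYP-D3(BJ)/def2-SVP in the gas phase on path 2, -58.9 kcal/mol, and that on path 1, -59.7 kcal/mol, are about the same.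

A second pair of barriers comes from the method that gave the geometries. Path 1 has an 11.3 kcal/mol barrier in electronic energy above the separated molecules at B3LYP-D3(BJ)/def2-SVP in the gas phase on path 1. Path 2 has a 12.3 kcal/mol barrier in electronic energy above the separated molecules at B3LYP-D3(BJ)/def2-SVP in the gas phase on path 2.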